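`C[BH-:4](C)[N+:7](C(F)F)=[C:1](C)C>>C[B:4](C)[N:7](C(F)F)[CH:1](C)C`

`C[BH-:4](C)[N+:7](C1OCCO1)=[C:1](C)C>>C[B:4](C)[N:7](C1OCCO1)[CH:1](C)C`

As drawn, from left to right, either reaction is a hydride shift from boron to carbon in the Lewis adduct of a borane and an imine.

One change separates the two structures: the group on N7. In the difluoromethyl member that group is a single carbon carrying two fluorines and one hydrogen. In the 1,3-dioxolan-2-yl member it is a saturated ring, attached through the carbon between its two oxygens. That ring has five atoms: two oxygens and three carbons.

Everything else is shared. Each reactant has a boron, B4, carrying two methyl groups and the hydrogen H4, and B4 is bonded to N7. B4 has a formal minus charge and N7 a formal plus charge. N7 is double-bonded to C1, which carries two methyl groups.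

In both members, the H4-C1 bond forms and the B4-H4 bond breaks, and C1-N7 drops to a single bond. The varied group sits directly on N7, an atom bonded to both B4 and C1, and it stays attached there throughout.

Each product has no formal charges. B4 carries its two methyl groups and N7. N7 carries B4, the varied group and an isopropyl group, with C1 now holding the former H4 and two methyl groups.

One set of geometries, from B3LYP-D3(BJ)/def2-SVP, serves both kinds of energy, and the harmonic frequencies come from there too; the numbers compared are barriers at B3LYP-D3(BJ)/def2-SVP in the gas phase; both members' barriers are counted from the reactant at its lowest located minimum; no lower barrier is named where the two lie within 1.0 kcal/mol; to get the zero-point-corrected energy, the harmonic vibrations' zero-point energy is added to the electronic energy.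

In electronic energy the barrier is 20.7 kcal/mol for the difluoromethyl member and 18.9 kcal/mol for the 1,3-dioxolan-2-yl member: the 1,3-dioxolan-2-yl member has the lower barrier, by 1.8 kcal/mol.

In the zero-point-corrected energy the calculation gives 19.5 kcal/mol for the difluoromethyl member and 17.7 kcal/mol for the 1,3-dioxolan-2-yl member, a gap of 1.8 kcal/mol with the 1,3-dioxolan-2-yl member as the lower.

The change from electronic energy to the zero-point-corrected energy moves the difluoromethyl member's barrier by -1.2 kcal/mol and the 1,3-dioxolan-2-yl member's by -1.2 kcal/mol: taken as the 1,3-dioxolan-2-yl member's barrier less the difluoromethyl member's, the gap is -1.8 kcal/mol before the change and after, the same to the tenth.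

Over 115 counted pairs, made of 80 reactions of this class, a gap moves by 0.3 kcal/mol in the median where a barrier moves by 1.3 kcal/mol (sizes alone), and by 0.4 kcal/mol or less in eight pairs of ten; the order that is called in electronic energy, in 75 pairs, stands in the zero-point-corrected energy in 72, is turned round in none and is too close to call in 3; this pair is one of those counted.

For a further pair of this class, the gap in the zero-point-corrected energy is usually found within 0.4 kcal/mol of the gap in electronic energy; a single barrier is another matter: its median move, 1.3 kcal/mol, is at least twice the gap's, 0.3 kcal/mol; none of these numbers says how accurate the harmonic treatment is.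

With 0.0 kcal/mol, the move of this pair's gap lies within the allowance of 0.4 kcal/mol; the pair's order holds: the 1,3-dioxolan-2-yl member has the lower barrier in electronic energy and in the zero-point-corrected energy.

How often such an estimate holds was counted on some computed cases of the class; for further cases it may hold less often.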